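Before I trust any barrier, I look at what sits where. The first partner, `C[C:5](=[CH2:1])[C:3](F)=[CH2:4]`, carries a fluorine on C3 and a methyl group on C5, and C1 and C4 are bare methylene ends. The second partner, `N#Cc1cccc([CH:6]=[O:7])c1`, is an aldehyde: C6 bears a hydrogen and a benzene ring with a cyano group in the meta position, and O7 is double-bonded to C6. The step as drawn is `C[C:5](=[CH2:1])[C:3](F)=[CH2:4].N#Cc1cccc([CH:6]=[O:7])c1>>C[C:5]1=[C:3](F)[CH2:4][O:7][C@@H:6](c2cccc(C#N)c2)[CH2:1]1`.

As drawn, from left to right, this step is a hetero-Diels-Alder reaction of a diene with a heterodienophile.

Two bonds form, C1-C6 and C4-O7. C6-O7, C1-C5 and C3-C4 each drop to a single bond, and C5-C3 rises to a double bond. The product as drawn has a six-membered ring with O7 in it, and the fluorine and the methyl group stand on the carbon-carbon double bond of that ring. At the saddle point the reacting atoms form a ring of six atoms, and the transition state is exo. The saddle point and the minima on both sides were optimised at B3LYP-D3(BJ)/def2-SVP in the gas phase, and every other level is a single point on those geometries.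

How high is the barrier at that level? What does each of the other levels do to that figure? And what does the reaction energy come to at each?

For the figures that come now, energies are given in electronic energy at B3LYP-D3(BJ)/def2-SVP in the gas phase and a barrier is counted from the separated molecules, unless something else is named. First the dispersion term: at B3LYP-D3(BJ)/def2-SVP, in electronic energy, the D3(BJ) dispersion term lowers the barrier, counted from the separated molecules, by 8.0 kcal/mol. With the basis set kept, a second functional comes next: with B3LYP-D3(BJ)/def2-SVP as the reference, PBE0-D3(BJ)/def2-SVP//B3LYP-D3(BJ)/def2-SVP gives a barrier, counted from the separated molecules, that is 2.2 kcal/mol lower, in electronic energy in the gas phase. That functional also has a second basis set: from B3LYP-D3(BJ)/def2-SVP to PBE0-D3(BJ)/def2-TZVP//B3LYP-D3(BJ)/def2-SVP the barrier, counted from the separated molecules, moves by 0.0 kcal/mol: the two values count as about the same; both barriers are in electronic energy in the gas phase. A third functional comes in with two basis sets of its own. The first of them brings this: with B3LYP-D3(BJ)/def2-SVP as the reference, M06-2X/6-31G(d)//B3LYP-D3(BJ)/def2-SVP gives a barrier, counted from the separated molecules, that is 2.6 kcal/mol higher, in electronic energy in the gas phase. The second closes the list: with B3LYP-D3(BJ)/def2-SVP as the reference, M06-2X/6-311+G(d,p)//B3LYP-D3(BJ)/def2-SVP gives a barrier, counted from the separated molecules, that is 4.5 kcal/mol higher, in electronic energy in the gas phase.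

Now the barriers themselves, in the same order. The calculation starts from a 22.3 kcal/mol barrier at B3LYP-D3(BJ)/def2-SVP in the gas phase, in electronic energy, above the separated molecules. With the dispersion term left out, the figure is a 30.3 kcal/mol barrier at B3LYP/def2-SVP//B3LYP-D3(BJ)/def2-SVP in the gas phase, in electronic energy, above the separated molecules. The second functional has a 20.1 kcal/mol barrier at PBE0-D3(BJ)/def2-SVP//B3LYP-D3(BJ)/def2-SVP in the gas phase, in electronic energy, above the separated molecules. Its second basis set brings a 22.3 kcal/mol barrier at PBE0-D3(BJ)/def2-TZVP//B3LYP-D3(BJ)/def2-SVP in the gas phase, in electronic energy, above the separated molecules. The third functional opens with a 24.9 kcal/mol barrier at M06-2X/6-31G(d)//B3LYP-D3(BJ)/def2-SVP in the gas phase, in electronic energy, above the separated molecules. Its second basis set closes the row with a 26.8 kcal/mol barrier at M06-2X/6-311+G(d,p)//B3LYP-D3(BJ)/def2-SVP in the gas phase, in electronic energy, above the separated molecules.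

What about the two sides of the step, level by level? The reference comes to a reaction energy of -23.5 kcal/mol at B3LYP-D3(BJ)/def2-SVP in the gas phase, in electronic energy, between the separate, relaxed molecules of the two sides. With the dispersion term left out, the figure is a reaction energy of -17.4 kcal/mol at B3LYP/def2-SVP//B3LYP-D3(BJ)/def2-SVP in the gas phase, in electronic energy, between the separate, relaxed molecules of the two sides. The second functional has a reaction energy of -32.5 kcal/mol at PBE0-D3(BJ)/def2-SVP//B3LYP-D3(BJ)/def2-SVP in the gas phase, in electronic energy, between the separate, relaxed molecules of the two sides. Its second basis set brings a reaction energy of -27.7 kcal/mol at PBE0-D3(BJ)/def2-TZVP//B3LYP-D3(BJ)/def2-SVP in the gas phase, in electronic energy, between the separate, relaxed molecules of the two sides. The third functional opens with a reaction energy of -29.5 kcal/mol at M06-2X/6-31G(d)//B3LYP-D3(BJ)/def2-SVP in the gas phase, in electronic energy, between the separate, relaxed molecules of the two sides. Its second basis set closes the row with a reaction energy of -25.5 kcal/mol at M06-2X/6-311+G(d,p)//B3LYP-D3(BJ)/def2-SVP in the gas phase, in electronic energy, between the separate, relaxed molecules of the two sides.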